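Which groups sit on the reacting atoms? The step as drawn is `C/[N:8]=[C:7](\C)[O:3][C:9](=O)C1CCC1>>C[N:8]([C:7](C)=[O:3])[C:9](=O)C1CCC1`.

The step drawn here, read from left to right, is a Mumm rearrangement.

What does the reactant carry? N8 bears a methyl group and is joined by a double bond to C7. C7 bears a second methyl group and a single bond to O3. The two methyl groups are drawn on the same side of that double bond. O3 links C7 to C9, and C9 is a carbonyl carbon: it has its own doubly bonded oxygen, which bears no label, and a cyclobutyl group as its third substituent.

How large is the ring in that substituent? It has four carbons, joined by single bonds, and it is drawn alike on both sides of the arrow.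

How many molecules take part? One stands on each side, the two are isomers, and neither carries a formal charge.

How are the reacting atoms linked at the start? They form the chain N8, C7, O3, C9, so N8 and C9 are separated by two atoms.

Which bonds change? N8-C9 forms and O3-C9 breaks. C7-O3 rises to a double bond, and C7-N8 drops to a single bond. C9 keeps its carbonyl oxygen and its cyclobutyl group.

What is new in the product? N8 now bears three carbons: its methyl group, C7 and C9. O3 is now the carbonyl oxygen of an acetyl group, so one nitrogen carries two carbonyl groups, and the molecule is an imide.

Geometries from B3LYP-D3(BJ)/def2-SVP; on them electronic energies in the gas phase, barriers from the reactant at its lowest located minimum. At B3LYP-D3(BJ)/def2-SVP this step's barrier is 17.6 kcal/mol, at ωB97M-V/def2-TZVP 19.1 kcal/mol: a move by +1.5 kcal/mol. Over 96 steps of the class, computed alike, that change has a median of +1.9 kcal/mol; its middle eight tenths run from +0.8 kcal/mol to +2.7 kcal/mol: this step lies inside that span. The barrier at B3LYP-D3(BJ)/def2-SVP with the class's median added came within 1.1 kcal/mol of the barrier at ωB97M-V/def2-TZVP in eight of ten or more of these steps: allow for as much on a next step of the class. On this step itself 17.6 kcal/mol with the median added gives 19.5 kcal/mol, 0.4 kcal/mol from the 19.1 kcal/mol at ωB97M-V/def2-TZVP: within that allowance; taken as it is, the barrier at B3LYP-D3(BJ)/def2-SVP misses that at ωB97M-V/def2-TZVP by 1.5 kcal/mol; this step is one of the 96 steps counted.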